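Reading the drawing first: `CC(=O)[CH:7]=[N+:9]=[N-:4].Brc1ccc(C[C:8]#[CH:6])cc1>>CC(=O)[C@@H:7]1[N:9]=[N:4][C:8](Cc2ccc(Br)cc2)=[CH:6]1`. An acetyl group sits on C7, the diazo carbon, and the partner `[CH:6]#[C:8]Cc1ccc(Br)cc1` has a bromobenzyl group on C8 and a bare hydrogen on C6. Two bonds form, C7-C6 and N4-C8, and C7, N9, N4, C8 and C6 close into a five-membered ring. C7-N9 drops to a single bond, and C6-C8 drops from a triple to a double bond. The other member, `COC(=O)C=[N+]=[N-]` with the same alkyne, carries a methoxycarbonyl group in that place. The one change is within a group that sits directly on an atom that gains a bond: the methyl on the carbonyl carbon of the acetyl group is a methoxy in the other member.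

From the structures alone the forecaster reasoned that both groups would pull electron density off the dipole, and that the ketone would pull more strongly. It reasoned that the ester oxygen would feed density back into its carbonyl and blunt the pull on C7. It judged the alkyne a rather ordinary partner, with the two frontier pairings of comparable weight. The forecaster expected a lower-lying acceptor orbital on the dipole to strengthen the interaction with the alkyne pi system. It also expected the more polarized C7 to build C7-C6 more easily. It expected the ketone's ground-state conjugation to cost some distortion energy at the transition state, but it judged the orbital gain to outweigh that. The forecaster concluded that the acetyl member would have the lower barrier, and it guessed a figure for the gap.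

What follows is electronic energy at ωB97M-V/def2-TZVP on geometries from B3LYP-D3(BJ)/def2-SVP in the gas phase, with each barrier counted from the separated molecules, wherever nothing else is named. The blind forecast that the acetyl member would have the lower barrier holds: the barrier in electronic energy above the separated molecules at ωB97M-V/def2-TZVP//B3LYP-D3(BJ)/def2-SVP in the gas phase for the acetyl member, 16.8 kcal/mol, is lower than that for the methoxycarbonyl member, 18.4 kcal/mol. For the size of the gap, the blind forecast of 1.2 kcal/mol for the gap by which the acetyl member would lie below the other, both barriers taken in electronic energy above the separated molecules at ωB97M-V/def2-TZVP//B3LYP-D3(BJ)/def2-SVP in the gas phase, came out 0.4 kcal/mol too small, which counts as a hit. Stated plainly for these notes, the barrier in electronic energy above the separated molecules at ωB97M-V/def2-TZVP//B3LYP-D3(BJ)/def2-SVP in the gas phase of the methoxycarbonyl member lies 1.6 kcal/mol above that of the acetyl member.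

Now the two transition states. Each has the reacting atoms in a ring of five atoms and is s-trans: the oxygen of the carbonyl group on C7 lies on the side of its bond to C7 away from the double bond C7-N9. Bond orders are Wiberg bond orders in the IAO basis and charges are IAO charges, at B3LYP-D3(BJ)/def2-SVP. Questions for the pair: how far have C7-C6 and N4-C8 come, what charge sits on C7, C6, N4 and C8, and how evenly do the two bonds change? The two members are about the same in the mean share of their change in bond order that the two forming bonds have made, the charge on C7, the charge on N4, the charge on C6, the charge on C8 and the synchronicity, all at the transition state. The transition state is early in both members.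

At the product end of the step, the reaction energy in electronic energy between the separate, relaxed molecules of the two sides at ωB97M-V/def2-TZVP//B3LYP-D3(BJ)/def2-SVP in the gas phase for the methoxycarbonyl member, -49.5 kcal/mol, is higher than that for the acetyl member, -51.0 kcal/mol. The last thing to note down for the pair is that the barrier in electronic energy above the separated molecules at B3LYP-D3(BJ)/def2-SVP in the gas phase for the acetyl member, 13.0 kcal/mol, and that for the methoxycarbonyl member, 13.7 kcal/mol, are about the same.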